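Question: for the cycloaddition `C/[N+:2]([O-:8])=[CH:9]/C1CC1.C[C:7]#[C:1]Br>>C[N:2]1[O:8][C:1](Br)=[C:7](C)[C@H:9]1C1CC1`, state what "the barrier" is and how its value depends on the level of theory.

Two bonds have to be made: C9-C7 forms between the carbon of `C/[N+:2]([O-:8])=[CH:9]/C1CC1` that carries the cyclopropyl group and the methyl-bearing carbon of `C[C:7]#[C:1]Br`, and O8-C1 forms between the oxide oxygen and the carbon that carries bromine. No bond is broken outright. C9-N2 drops to a single bond, and C7-C1, drawn triple in the alkyne, is a double bond in the product `C[N:2]1[O:8][C:1](Br)=[C:7](C)[C@H:9]1C1CC1`. At the transition state the reacting atoms form a ring of five atoms, namely C9, N2, O8, C1 and C7.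

How high does this one saddle point lie, and what number does each level attach to it? A convention comes ahead of any number: unless something else is named, an energy here is an electronic energy at ωB97M-V/def2-TZVP on geometries from B3LYP-D3(BJ)/def2-SVP in the gas phase, and a barrier is counted from the separated molecules.

Under that convention the saddle point has a barrier of 15.0 kcal/mol in electronic energy above the separated molecules at ωB97M-V/def2-TZVP//B3LYP-D3(BJ)/def2-SVP in the gas phase.

What do the other levels give on the same geometries? Set side by side, with the saddle point and the minima on both sides kept as optimised at B3LYP-D3(BJ)/def2-SVP, the barrier in electronic energy above the separated molecules in the gas phase comes to 10.8 kcal/mol at B3LYP-D3(BJ)/def2-SVP, 15.1 kcal/mol at B3LYP-D3(BJ)/def2-TZVP, 13.9 kcal/mol at PBE0-D3(BJ)/def2-TZVP, 13.6 kcal/mol at ωB97X-D/def2-SVP and 15.0 kcal/mol at ωB97M-V/def2-TZVP.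

How does each of these values read as a shift? In electronic energy in the gas phase, the change from B3LYP-D3(BJ)/def2-SVP to B3LYP-D3(BJ)/def2-TZVP//B3LYP-D3(BJ)/def2-SVP raises the barrier, counted from the separated molecules, by 4.4 kcal/mol. Next, in electronic energy in the gas phase, the change from B3LYP-D3(BJ)/def2-SVP to PBE0-D3(BJ)/def2-TZVP//B3LYP-D3(BJ)/def2-SVP raises the barrier, counted from the separated molecules, by 3.2 kcal/mol. Finally, in electronic energy in the gas phase, the change from B3LYP-D3(BJ)/def2-SVP to ωB97X-D/def2-SVP//B3LYP-D3(BJ)/def2-SVP raises the barrier, counted from the separated molecules, by 2.8 kcal/mol.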